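`CC[C:2]#[N+:1][CH2-:4].CO[C:3]#[CH:8]>>CC[C:2]1=[N:1][CH2:4][CH:8]=[C:3]1OC`

`CC(C)(C)[C:2]#[N+:1][CH2-:4].CO[C:3]#[CH:8]>>CO[C:3]1=[CH:8][CH2:4][N:1]=[C:2]1C(C)(C)C`

The two reactions drawn here belong to one class: read from left to right, each is a 1,3-dipolar cycloaddition of a nitrile ylide to an alkyne.

What stays the same in the ethyl member and the tert-butyl member is the alkyne, methoxyacetylene `[CH:8]#[C:3]OC`, and the reacting chain of the other partner. The alkyne has a terminal carbon, C8, with one hydrogen on it, and an inner carbon, C3, with the methoxy group on it. The other partner offers a chain of three atoms: a methylene end, C4, with a formal negative charge, bonded to N1, with a formal positive charge, and N1 is triple-bonded to C2. In both members two bonds form, C2-C3 and C4-C8, and no bond breaks. C3-C8 is drawn triple in the alkyne and double in the product. The one group that is changed sits on C2: ethyl in the ethyl member `[CH2-:4][N+:1]#[C:2]CC`, tert-butyl in the tert-butyl member `[CH2-:4][N+:1]#[C:2]C(C)(C)C`. C2 gains a bond in the reaction, so the changed group stands directly on a reacting atom. The products, `CC[C:2]1=[N:1][CH2:4][CH:8]=[C:3]1OC` and `CO[C:3]1=[CH:8][CH2:4][N:1]=[C:2]1C(C)(C)C`, are five-membered rings of N1, C2, C3, C8 and C4. Each ring has a carbon-nitrogen double bond at C2, and C4 remains a methylene, now bonded to C8.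

All barriers here are electronic energies from one level, B3LYP-D3(BJ)/def2-SVP; a gap is called only where it is larger than 1.0 kcal/mol; no structure is optimised anew in the solvent model: the geometries are the gas-phase ones; the zero of both barriers is the separated molecules. In the gas phase the calculation gives 4.1 kcal/mol for the ethyl member and 2.6 kcal/mol for the tert-butyl member: the tert-butyl member has the lower barrier, by 1.5 kcal/mol. In a conductor-like polarizable continuum model of toluene the barrier is 5.2 kcal/mol for the ethyl member and 3.9 kcal/mol for the tert-butyl member, a gap of 1.3 kcal/mol with the tert-butyl member as the lower. Going from the gas phase to the conductor-like model of toluene, the barrier of the ethyl member moves by +1.1 kcal/mol, that of the tert-butyl member by +1.3 kcal/mol; the tert-butyl member's barrier less the ethyl member's makes a gap of -1.5 kcal/mol before the change and of -1.3 kcal/mol after, a move of 0.2 kcal/mol. Among 242 counted pairs that 245 reactions of the class form, the sizes of the moves have these medians: 1.0 kcal/mol for a barrier, 0.2 kcal/mol for a gap; for eight of ten gaps the move is 0.5 kcal/mol or less; where the gap is called in the gas phase, in 167 pairs, the order holds in the conductor-like model of toluene in 159, turns in none and is too close to call in 8; this pair is one of those counted. With a further pair of the class in view, carry the gap over from the gas phase to the conductor-like model of toluene unchanged and allow 0.5 kcal/mol, which covers eight cases of ten; a barrier by itself moves by 1.0 kcal/mol in the median, at least twice as far as a gap (0.2 kcal/mol); none of these numbers says how accurate the continuum model is. Worked on this pair: a move of 0.2 kcal/mol, within the allowance of 0.5 kcal/mol; the tert-butyl member has the lower barrier in the gas phase and in the conductor-like model of toluene alike: the order holds.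

How often such an estimate holds was counted on some computed cases of the class; for further cases it may hold less often.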